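`C/[N+:4]([CH2-:2])=[CH:6]\C#N.CS[C:5]#[CH:3]>>CS[C:5]1=[CH:3][CH2:2][N:4](C)[C@H:6]1C#N`

`C/[N+:4]([CH2-:2])=[CH:6]\C#N.FC(F)(F)[C:5]#[CH:3]>>C[N:4]1[CH2:2][CH:3]=[C:5](C(F)(F)F)[C@@H:6]1C#N`

One class holds both reactions shown: taken from left to right as drawn, either one is a 1,3-dipolar cycloaddition of an azomethine ylide to an alkyne.

One group separates the two reactions: the methylthio member has a methylthio group on C5, joined through sulfur, and the trifluoromethyl member has a trifluoromethyl group there, joined through carbon. On the left-hand side of each stand two molecules, the azomethine ylide and a terminal alkyne whose triple bond runs between C5 and C3. The ylide has a formal positive charge on N4, a formal negative charge on the methylene carbon C2, and a carbon-nitrogen double bond from N4 to C6, which bears a cyano group. On the right-hand side stands one neutral molecule with a five-membered ring. It has two new bonds that the left-hand side lacks, C6-C5 and C2-C3. C5-C3 is a double bond on the right-hand side. The link between N4 and C6 is a single bond there, and the formal charges are gone. No bond is lost outright. The changed group sits directly on C5, an atom whose bonds change: on the left-hand side at the alkyne carbon, on the right-hand side at the ring carbon bonded to C6 and C3.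

Only the medium changes; the reaction energies stay electronic and at B3LYP-D3(BJ)/def2-SVP; either member's reaction energy is a difference between the separate, relaxed molecules of the two sides: right-hand side less left-hand side; which member has the lower, that is the more negative, reaction energy is said only for differences above 1.0 kcal/mol; the same structures, those optimised in the gas phase, are used in both media.

In the gas phase the methylthio member shows a reaction energy of -75.0 kcal/mol, the trifluoromethyl member one of -79.6 kcal/mol: the trifluoromethyl member is lower in reaction energy by 4.6 kcal/mol.

The methylthio member has a reaction energy of -69.4 kcal/mol in a conductor-like polarizable continuum model of acetonitrile, the trifluoromethyl member one of -74.7 kcal/mol, so that the trifluoromethyl member lies 5.3 kcal/mol lower.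

The difference, the trifluoromethyl member's reaction energy less the methylthio member's, is itself a reaction energy: that of a formal exchange, the trifluoromethyl member's reaction run forwards and the methylthio member's run backwards.

Between the gas phase and the conductor-like model of acetonitrile the shifts in reaction energy are +5.6 kcal/mol for the methylthio member, +4.9 kcal/mol for the trifluoromethyl member; with its sign, the difference is -4.6 kcal/mol before and -5.3 kcal/mol after the change, 0.7 kcal/mol apart.

From 374 reactions of this class 545 pairs were formed and counted: this change of medium shifts a reaction energy by 4.2 kcal/mol and the difference within a pair by 0.8 kcal/mol, median sizes; in eight pairs out of ten the difference changes by at most 1.5 kcal/mol; of 468 pairs with a lower member in the gas phase, that member is still the lower in the conductor-like model of acetonitrile in 444, the other one in none, and the call is too close in 24; this pair is part of that count.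

Given a further pair from this class, carry the difference in the gas phase over unchanged; eight times out of ten the difference in the conductor-like model of acetonitrile lies within 1.5 kcal/mol of that; the lower member stays the lower in 444 of 468 pairs that can be ranked; one reaction energy alone shifts by 4.2 kcal/mol in the median, at least double the 0.8 kcal/mol of a difference; whether the continuum model is right in itself, these counts do not say.

The rule, applied to this pair, misses by 0.7 kcal/mol, within the 1.5 kcal/mol allowed; in the gas phase as in the conductor-like model of acetonitrile, the lower reaction energy belongs to the trifluoromethyl member.

How often such an estimate holds was counted on some computed cases of the class; for further cases it may hold less often.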